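`C[C:3](C)=[N:9][CH:5]=[C:7](O)O`

Four atoms carry every change of this step: C3, N9, C5 and C7, which at the saddle point form a ring of four atoms. In the reactant `C[C:3](C)=[N:9][CH:5]=[C:7](O)O` they make an open chain. C3 bears two methyl groups and is drawn with a double bond to N9. N9 is joined by a single bond to C5, a carbon with one hydrogen. C5 is drawn with a double bond to C7, and C7 bears two hydroxyl groups. The two ends of this chain, C3 and C7, are not bonded to each other.

In the product `C[C:3]1(C)[N:9]=[CH:5][C:7]1(O)O` the ends are joined. C7-C3 forms, and a ring closes. C7-C5 drops to a single bond. C5-N9 rises to a double bond. C3-N9 drops to a single bond. C3 keeps its two methyl groups and C7 its two hydroxyl groups, and each of these two carbons now has four single bonds. One new bond is made and two double bonds are exchanged for one, all within the same step.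

The saddle point and the minima on both sides of it were optimised at B3LYP-D3(BJ)/def2-SVP; every other level enters as a single point on these structures. Two things are open. How high is the climb from the open chain to the saddle point? By how much does that number move when the level is changed while the structures are kept?

For the energies a convention is needed: the level is B3LYP-D3(BJ)/def2-SVP in the gas phase and the energies are given in electronic energy, unless something else is named; a barrier is counted from the minimum at the reactant end of the path.

As for the height of the climb, keeping the structures of the saddle point and of the minima on both sides as B3LYP-D3(BJ)/def2-SVP gave them, the barrier in electronic energy above the minimum at the reactant end of the path in the gas phase is 46.5 kcal/mol at B3LYP-D3(BJ)/def2-SVP, 47.1 kcal/mol at B3LYP/def2-SVP and 48.5 kcal/mol at M06-2X/def2-TZVP.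

The energy of the closed product relative to the open chain is a separate matter. At the geometry's own level the calculation gives a reaction energy in electronic energy between the minima at the two ends of the path at B3LYP-D3(BJ)/def2-SVP in the gas phase that comes to 14.0 kcal/mol. The second level yields a reaction energy in electronic energy between the minima at the two ends of the path at B3LYP/def2-SVP//B3LYP-D3(BJ)/def2-SVP in the gas phase that comes to 14.6 kcal/mol. The third level gives a reaction energy in electronic energy between the minima at the two ends of the path at M06-2X/def2-TZVP//B3LYP-D3(BJ)/def2-SVP in the gas phase that comes to 10.6 kcal/mol.

There remain the shifts of the barrier, taken in the same order of levels. Set against B3LYP-D3(BJ)/def2-SVP, B3LYP/def2-SVP//B3LYP-D3(BJ)/def2-SVP moves the barrier, counted from the minimum at the reactant end of the path, by 0.6 kcal/mol, which counts as about the same, both in electronic energy in the gas phase. Set against B3LYP-D3(BJ)/def2-SVP, M06-2X/def2-TZVP//B3LYP-D3(BJ)/def2-SVP raises the barrier, counted from the minimum at the reactant end of the path, by 2.0 kcal/mol, both in electronic energy in the gas phase.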